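The methoxy member: `CC[B:8](CC)[CH2:1]/[CH:6]=[CH:7]/OC>>CC[B:8](CC)[C@@H:7](OC)[CH:6]=[CH2:1]`. The trifluoromethoxy member: `CC[B:8](CC)[CH2:1]/[CH:6]=[CH:7]/OC(F)(F)F>>CC[B:8](CC)[C@@H:7](OC(F)(F)F)[CH:6]=[CH2:1]`. Read from left to right, both reactions drawn here are of one class: each is a 1,3-borotropic shift of an allylboron compound.

Both reactions share the same frame. Boron, B8, carries two ethyl groups, and they stay on it from start to finish. Each starting material has a three-carbon chain, C1, C6 and C7, with B8 attached at the methylene end, C1. The double bond as drawn runs between C6 and C7, and C7 carries one hydrogen and an oxygen group. In both reactions the B8-C7 bond forms and the B8-C1 bond breaks. In the same step C6-C7 drops to a single bond and C1-C6 rises to a double bond. Boron starts on one end of the chain and finishes on the other. One group differs between the two: the group on C7, methoxy in the methoxy member and trifluoromethoxy in the trifluoromethoxy member. It sits directly on an atom that gains a bond, joined to C7 through its oxygen. Each product has a terminal alkene made up of C1 and C6. Its C7 holds four different groups: hydrogen, the methoxy or trifluoromethoxy group, B8 and C6.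

One set of geometries, from B3LYP-D3(BJ)/def2-SVP, serves both levels; electronic energy and the gas phase apply to every barrier here; two barriers that lie 1.0 kcal/mol or less apart count as too close to call; the two barriers have the same kind of zero: the reactant at its lowest located minimum. At B3LYP/def2-SVP, the methoxy member has a barrier of 20.8 kcal/mol and the trifluoromethoxy member one of 16.7 kcal/mol, a gap of 4.1 kcal/mol with the trifluoromethoxy member as the lower. At B3LYP-D3(BJ)/def2-SVP the barrier is 17.9 kcal/mol for the methoxy member and 14.5 kcal/mol for the trifluoromethoxy member: the two lie 3.4 kcal/mol apart, and the trifluoromethoxy member has the lower barrier. With the change of level the methoxy member's barrier moves by -2.9 kcal/mol and the trifluoromethoxy member's by -2.2 kcal/mol; with its sign, as the trifluoromethoxy member's barrier less the methoxy member's, the gap reads -4.1 kcal/mol and then -3.4 kcal/mol: a move of 0.7 kcal/mol. Taking the counted pairs of the class together, 130 pairs of 95 reactions, a single barrier moves by a median of 2.5 kcal/mol, the gap of a pair by a median of 0.6 kcal/mol, signs left aside; eight of ten gaps stay within 1.1 kcal/mol; counted over the 90 pairs whose gap is called at B3LYP/def2-SVP: the same order at B3LYP-D3(BJ)/def2-SVP in 83, the other order in none, too close to call in 7; the count takes in this pair too. Turning to a further pair of the class, the gap at B3LYP/def2-SVP stands for the gap at B3LYP-D3(BJ)/def2-SVP, give or take 1.1 kcal/mol in eight cases of ten; the barriers themselves move at least twice as far: 2.5 kcal/mol in the median against 0.6 kcal/mol; how true either level is lies outside these numbers. The gap of this pair moves by 0.7 kcal/mol, which lies within the 1.1 kcal/mol that covers eight cases of ten; the trifluoromethoxy member has the lower barrier at B3LYP/def2-SVP and at B3LYP-D3(BJ)/def2-SVP alike: the order holds.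

How often such an estimate holds was counted on some computed cases of the class; for further cases it may hold less often.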